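`F[C:3]([CH:7]=[CH2:8])=[CH2:6].O=C1C=CC(=O)[CH:9]=[C:2]1Br>>O=C1C=CC(=O)[C@H:9]2[CH2:6][C:3](F)=[CH:7][CH2:8][C@@:2]12Br`

`F[C:3]([CH:7]=[CH2:8])=[CH2:6].O=C1C=CC(=O)[CH:9]=[C:2]1F>>O=C1C=CC(=O)[C@@H:9]2[CH2:6][C:3](F)=[CH:7][CH2:8][C@:2]12F`

As drawn, from left to right, either reaction is a Diels-Alder reaction.

Same in both: the diene, a butadiene with terminal carbons C6 and C8 and inner carbons C3 and C7, carrying fluorine on C3. The dienophile in each is a benzoquinone, a six-membered ring with two carbonyl groups, and the double bond that reacts is C2-C9. C2 is bonded to one carbonyl carbon, C9 to the other. Two bonds form, C8-C2 and C6-C9, and no bond breaks. C3-C6 drops to a single bond, C8-C7 drops to a single bond, C2-C9 drops to a single bond, and C7-C3 rises to a double bond.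

The one group changed is the halogen on C2: bromine in the bromo member, fluorine in the fluoro member. It sits directly on a reacting atom. C2 is the carbon that takes up the new bond to C8. C9, the other dienophile carbon, carries a hydrogen in both.

Each product has two fused rings: a new six-membered ring of C2, C9, C6, C3, C7 and C8, sharing C2-C9 with the quinone ring. The new ring has its double bond at C7-C3, with fluorine on C3. The halogen stays on C2, now a ring-fusion carbon. The quinone ring keeps both carbonyl groups and its other double bond.

For either member a barrier is the height above the separated molecules; the energies in both media rest on the geometries optimised in the gas phase; which barrier is the lower is said only for gaps over 1.0 kcal/mol; all barriers here are electronic energies from one level, B3LYP-D3(BJ)/def2-SVP.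

The bromo member comes to a barrier of 8.8 kcal/mol in the gas phase, the fluoro member to one of 10.4 kcal/mol; the bromo member's is the lower by 1.6 kcal/mol.

In a conductor-like polarizable continuum model of acetonitrile the calculation gives 7.3 kcal/mol for the bromo member and 9.1 kcal/mol for the fluoro member: the bromo member has the lower barrier, by 1.8 kcal/mol.

The change from the gas phase to the conductor-like model of acetonitrile moves the bromo member's barrier by -1.5 kcal/mol and the fluoro member's by -1.3 kcal/mol; with its sign, as the fluoro member's barrier less the bromo member's, the gap reads +1.6 kcal/mol and then +1.8 kcal/mol: a move of 0.2 kcal/mol.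

For the 3,459 pairs counted in this class, which 3,704 reactions make up, a single barrier moves by a median of 0.8 kcal/mol, the gap of a pair by a median of 0.4 kcal/mol, signs left aside; eight of ten gaps stay within 1.0 kcal/mol; the order that is called in the gas phase, in 2,014 pairs, stands in the conductor-like model of acetonitrile in 1,714, is turned round in 3 and is too close to call in 297; the count takes in this pair too.

With a further pair of the class in view, carry the gap over from the gas phase to the conductor-like model of acetonitrile unchanged and allow 1.0 kcal/mol, which covers eight cases of ten; the barriers themselves move at least twice as far: 0.8 kcal/mol in the median against 0.4 kcal/mol; how true the continuum model is lies outside these numbers.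

This pair's own move of the gap, 0.2 kcal/mol, lies within the 1.0 kcal/mol that covers eight cases of ten; the order of the two holds, with the bromo member the lower in the gas phase as in the conductor-like model of acetonitrile.

How often such an estimate holds was counted on some computed cases of the class; for further cases it may hold less often.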